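`C[C:2](C)=[N+:4](c1ccccc1F)[BH3-:5]`

Two methyl groups sit on C2 in `C[C:2](C)=[N+:4](c1ccccc1F)[BH3-:5]`, and C2 is doubly bonded to N4. N4 carries a formal positive charge and two further partners: a phenyl ring with fluorine on the ring carbon adjacent to the point of attachment, and the boron atom B5. B5 carries a formal negative charge and three hydrogens, of which H5 is the reacting one. The product is `C[CH:2](C)[N:4](c1ccccc1F)[BH2:5]`. The step drawn here, read from left to right, is a hydride shift from boron to carbon in the Lewis adduct of a borane and an imine. The step starts from the Lewis adduct of the borane and the imine, and the B-N bond stays; the saddle point and the path are computed here for that adduct alone, in the gas phase. Between the two structures the B5-H5 bond breaks and H5 passes to C2, where the H5-C2 bond forms. C2-N4 drops to a single bond. B5 ends with two hydrogens and N4 as its three partners, and both B5 and N4 are drawn as neutral atoms in the product. C2 has three partners in the adduct, the two methyl carbons and N4, and four in the product, with the former H5 as the new one. Barriers are told in electronic energy, at B3LYP-D3(BJ)/def2-SVP; each barrier stands above the reactant at its lowest located minimum; no structure was relaxed in a solvent model: each such model acts on the gas-phase geometries as they are. For this step a barrier of 24.3 kcal/mol in the gas phase stands beside one of 27.6 kcal/mol in a conductor-like polarizable continuum model of acetonitrile, and the shift is +3.3 kcal/mol. With 108 steps of this class counted, a median shift of +2.7 kcal/mol is found, and a span of +1.9 kcal/mol to +3.3 kcal/mol for eight of ten; this step belongs to those counted and lies at the upper edge of that span. As for a further step of this class, the estimate of the barrier in the conductor-like model of acetonitrile is the value in the gas phase plus 2.7 kcal/mol; the margin that goes with the estimate is 0.8 kcal/mol, the farthest that the span runs from its median; what the margin covers is the shift's spread among the counted steps, not a model's error. Carried out on this step, the rule gives 24.3 kcal/mol plus 2.7 kcal/mol, that is 27.0 kcal/mol, while the conductor-like model of acetonitrile gives 27.6 kcal/mol, and that leaves 0.6 kcal/mol, inside the margin; the barrier in the gas phase, left as it is, lies 3.3 kcal/mol from the value computed in the conductor-like model of acetonitrile.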